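In the ring of `CC[n:9]1[n:8][n:1][c:2](C)[n:7]1`, the ethyl group stands on N9 and the methyl group on C2, and no other atom of the ring carries a substituent. This tetrazole ring has five atoms, four nitrogens and one carbon, linked in the sequence N9, N8, N1, C2, N7 and back to N9. N9 therefore has N8 and N7 as its ring neighbours, and C2 has N1 and N7. N7 stands between the two substituted atoms, and the bare pair N8 and N1 fills the other arc of the ring. The reaction as drawn is `CC[n:9]1[n:8][n:1][c:2](C)[n:7]1>>CC[N-:9][N+:7]#[C:2]C.[N:8]#[N:1]`. On the right stand two species: `[N:8]#[N:1]`, the dinitrogen molecule made of N8 and N1, and `C[C:2]#[N+:7][N-:9]CC`, a nitrile imine that keeps the ethyl group on N9 and the methyl group on C2. To release the pair N8 and N1, the ring must be cut in two places: C2-N1 breaks and N9-N8 breaks. These two cuts flank the pair, so the pair leaves as one unit and the chain of C2, N7 and N9 stays connected. In the drawn product, C2 has two neighbours, the methyl carbon and N7, and N9 has two, the ethyl carbon and N7. C2 and N7 are joined by a triple bond there, N7 bears a positive formal charge and N9 a negative one, so this chain is neutral overall. N8 and N1 are joined by a triple bond as well. One molecule thus gives two, and every bond that changes lies in the ring.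

Each number in a solvent rests on single points at the gas-phase geometries, in electronic energy at B3LYP-D3(BJ)/def2-SVP, and is set against the gas phase; the barrier is counted from the minimum at the reactant end of the path; up to 0.5 kcal/mol counts as about the same. The calculation gives this ring opening a barrier of 44.7 kcal/mol in the gas phase. In acetonitrile the conductor-like model raises the barrier by 2.6 kcal/mol and SMD raises it by 3.5 kcal/mol. In toluene the conductor-like model raises the barrier by 1.5 kcal/mol and SMD raises it by 2.2 kcal/mol. Of the two solvents in the conductor-like model, acetonitrile gives the higher barrier, by 1.1 kcal/mol. The charges are IAO charges. The labelled atoms are N9, N8, N1, C2 and N7, the atoms of the tetrazole ring as drawn; at them C2-N1 and N9-N8 break, and C2-N7 and N8-N1 rise in bond order to the triple bonds of the drawn products. Signs aside, the labelled atoms bear 0.47 e less charge at the transition state than at the reactant end of the path. Of every 100 steps computed alike whose labelled atoms bear over 0.10 e less charge, signs aside, at the transition state, acetonitrile in the conductor-like model lowers the barrier in 31, leaves it about the same in 36 and raises it in 33: this step is one of the 33 with the higher barrier; in SMD acetonitrile raises this step's barrier.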